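Exam question: follow the step `F/[C:3](=[CH:9]\CCCC[CH:5]=[CH2:4])[CH:1]=[CH2:2]>>F[C:3]1=[CH:1][CH2:2][CH2:4][C@@H:5]2CCCC[C@@H:9]21` from its structures along its path, and state how high its barrier is.

Fluorine sits on C3, and C3 is one of the reacting atoms. C3 carries a double bond to C9 and a single bond to C1, and C1 carries a double bond to C2, so the four carbons C9, C3, C1 and C2 form a conjugated unit with fluorine on an inner carbon. The other double bond joins C5 to C4, and C4 is a methylene end, as is C2. Four methylene groups link C9 to C5, so both reacting units belong to one molecule.

The step drawn here, read from left to right, is an intramolecular Diels-Alder reaction.

C9-C5 and C2-C4 form as new bonds. Each joins an outer carbon of the conjugated unit to a carbon of the other double bond: C9 to C5 at the linked ends, C2 to C4 at the methylene ends. C3-C1 rises to a double bond, and C9-C3, C1-C2 and C5-C4 each drop to a single bond. The product as drawn holds two six-membered rings that share a carbon-carbon bond. The four methylene groups end up in one of these rings, and the carbon bearing fluorine stands in the other, next to the shared bond.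

For the energies along the way, unless the sentence names something else, read every energy as electronic energy at B3LYP-D3(BJ)/def2-SVP in the gas phase and every barrier as measured from the minimum at the reactant end of the path. Throughout, bond orders are Wiberg bond orders in the IAO basis.

The pairs to watch are C9 with C5 and C2 with C4: at 1% of the stretch of the path in which the bonds change, the electronic energy at B3LYP-D3(BJ)/def2-SVP in the gas phase is 5.1 kcal/mol above the minimum at the reactant end of the path, with C9-C5 at 2.72 Å (bond order 0.05), C2-C4 at 2.74 Å (0.06).

Where does the transition state lie? 45% of the stretch of the path in which the bonds change lies before the transition state.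

How far have the two forming bonds changed there? At the transition state the two forming bonds stand, on average, at 34% of their change in bond order; under 40% counts as early and over 60% as late, so it is early; the per cent of the stretch measures something else, the place on the way.

Along the path the bonds change in one stage. The ring fusion at the saddle point is cis.

How high is the transition state? The calculation gives a barrier of 14.3 kcal/mol at B3LYP-D3(BJ)/def2-SVP in the gas phase, in electronic energy, above the minimum at the reactant end of the path, and beside it stands a barrier of 19.8 kcal/mol at ωB97M-V/def2-TZVP//B3LYP-D3(BJ)/def2-SVP in the gas phase, in electronic energy, above the minimum at the reactant end of the path.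

The bonds to read again are C9-C5 and C2-C4: at 97% of the stretch of the path in which the bonds change, the electronic energy at B3LYP-D3(BJ)/def2-SVP in the gas phase is 28.1 kcal/mol below the minimum at the reactant end of the path, with C9-C5 at 1.79 Å (bond order 0.89), C2-C4 at 1.65 Å (0.96).

At 97% of that stretch the path is not yet at its end: the energy there lies 14.2 kcal/mol above the minimum at the product end of the path. The step as a whole comes out with a reaction energy of -42.3 kcal/mol at B3LYP-D3(BJ)/def2-SVP in the gas phase, in electronic energy, between the minima at the two ends of the path.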